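At the reactant end of the path stand two separate molecules. The reaction as drawn is `CC(C)/[CH:1]=[S+:5]/[O-:6].C[C:2](C)=[CH:7]CC#N>>CC(C)[C@@H:1]1[S:5][O:6][C:2](C)(C)[C@H:7]1CC#N`. As drawn, from left to right, this step is a 1,3-dipolar cycloaddition of a sulfine (a thiocarbonyl oxide) to an alkene. In the sulfine `CC(C)/[CH:1]=[S+:5]/[O-:6]` the carbon C1 carries an isopropyl group and one hydrogen and is doubly bonded to S5; S5 bears the formal positive charge and is singly bonded to O6, which bears the formal negative charge. The chain C1, S5, O6 is the three-atom unit of the reaction. In the alkene `C[C:2](C)=[CH:7]CC#N` the double bond joins C2, which carries two methyl groups, to C7, which carries one hydrogen and the cyanomethyl group. Two bonds must form, C1-C7 and O6-C2: each links one end of the three-atom chain to one alkene carbon. In the product `CC(C)[C@@H:1]1[S:5][O:6][C:2](C)(C)[C@H:7]1CC#N` the atoms C1, S5, O6, C2 and C7 make up a five-membered ring, and neither S5 nor O6 bears a formal charge. C1-S5 drops to a single bond, and C7-C2 drops to a single bond. S5 and O6 are singly bonded on both sides as drawn. The isopropyl group remains on C1, the two methyl groups on C2 and the cyanomethyl group on C7. The reference group for the shape of the transition state is the cyanomethyl group, and the transition state here is exo; its reacting atoms form a ring of five atoms.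

Energies and bond orders now enter. The level is B3LYP-D3(BJ)/def2-SVP in the gas phase and the energies are given in electronic energy, unless something else is named; a barrier is counted from the complex of the two partners. In addition, by bond order is meant the Wiberg bond order in the IAO basis. Where does the transition state lie? The transition state comes at 44% of the stretch of the path in which the bonds change. The atoms to look at there are C1, C7, O6 and C2. 44% into the stretch of the path in which the bonds change, the electronic energy at B3LYP-D3(BJ)/def2-SVP in the gas phase stands at 18.3 kcal/mol above the complex of the two partners; C1-C7 is 2.22 Å long (bond order 0.37), O6-C2 is 2.30 Å long (0.24). How far have the bond changes come at that point? Judged by how far the bond changes have come, the transition state is early. How high is the barrier? The calculation finds a barrier of 18.3 kcal/mol in electronic energy above the complex of the two partners at B3LYP-D3(BJ)/def2-SVP in the gas phase. Beside it stands a barrier of 24.4 kcal/mol in electronic energy above the complex of the two partners at ωB97M-V/def2-TZVP//B3LYP-D3(BJ)/def2-SVP in the gas phase. Along the path the bonds change in one stage. The bonds to look at next are again C1-C7 and O6-C2. 99% into the stretch of the path in which the bonds change, the electronic energy at B3LYP-D3(BJ)/def2-SVP in the gas phase stands at 21.5 kcal/mol below the complex of the two partners; C1-C7 is 1.62 Å long (bond order 0.96), O6-C2 is 1.61 Å long (0.84). At 99% of that stretch the path is not yet at its end: the energy there lies 10.8 kcal/mol above the minimum at the product end of the path. The calculation gives a reaction energy in electronic energy between the minima at the two ends of the path at B3LYP-D3(BJ)/def2-SVP in the gas phase that comes to -32.3 kcal/mol. The def2-SVP basis is too small for the bonds of oxidised sulfur. This step's reaction energy is better taken from ωB97M-V/def2-TZVP, which on the same geometries gives -29.1 kcal/mol.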